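Student: For `C/[N:4]=[C:5](\N)[O:8][C:1](C)(C)C>>C[N:4]([C:5](N)=[O:8])[C:1](C)(C)C`, with C1-N4 to be made and C1-O8 to be broken, what happens at the atoms, and what do two kinds of calculation give for the barrier of this step?

Tutor: The class of this step gathers steps that start from one molecule, drawn from two public data sets and recomputed alike, in each of which, as here, a carbon-nitrogen bond forms, a carbon-oxygen bond breaks, a carbon-oxygen single bond becomes a double bond and a carbon-nitrogen double bond becomes a single bond. In the steps of one class the same bonds change and the same ones share an atom; the members have at most 9 non-hydrogen atoms. Start with the reactant, an isourea. Its central carbon, C5, is bonded to three atoms: doubly to N4, singly to O8 and singly to the nitrogen of an amino group. N4 also bears a methyl group. O8 links C5 to C1, the central carbon of a tert-butyl group, and C1 carries that group's three methyl groups. In this step the tert-butyl group passes from O8 to N4. C1-O8 breaks and C1-N4 forms, while C5-O8 rises to a double bond and C5-N4 drops to a single bond. At the saddle point the reacting atoms C1, N4, C5 and O8 form a ring of four atoms. The product is a urea, in which O8 is now a carbonyl oxygen on C5 and N4 bears C1, C5 and its methyl group. Both barriers are electronic energies in the gas phase, counted from the minimum at the reactant end of the path, on geometries from B3LYP-D3(BJ)/def2-SVP. At M06-2X/def2-TZVP this step's barrier is 57.6 kcal/mol, at ωB97M-V/def2-TZVP 53.7 kcal/mol: a move by -3.9 kcal/mol. Over 50 steps of the class, computed alike, that change has a median of -2.9 kcal/mol; its middle eight tenths run from -4.6 kcal/mol to -2.2 kcal/mol: this step lies inside that span. What carries over to a next step computed alike is the barrier at M06-2X/def2-TZVP plus the class's median, with an allowance of 1.7 kcal/mol, as an estimate of the barrier at ωB97M-V/def2-TZVP: of the steps counted, eight of ten or more bear that out. This step's own barriers, 57.6 kcal/mol at M06-2X/def2-TZVP and 53.7 kcal/mol at ωB97M-V/def2-TZVP, differ by 3.9 kcal/mol; the class's median added gives a sum of 54.7 kcal/mol, 1.0 kcal/mol away: within the allowance. This step belongs to the 50 steps counted.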